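What does this sulfonium ylide give, and which of its bonds change?

Let us start with the drawing, `C[S@@+:5]([CH2-:3])[CH2:6][CH2:8]c1ccc(C(F)(F)F)cc1>>C[S:5][CH3:3].FC(F)(F)c1ccc([CH:8]=[CH2:6])cc1`. On the left stands one molecule, neutral overall, with two formal charges on neighbouring atoms: S5 is the positive centre and C3, a methylene carbon, is the negative one. A methyl group sits on S5. C6 is the methylene carbon between S5 and C8. C8 is a second methylene carbon, and it carries a phenyl ring with a trifluoromethyl group in the para position; H8 is one of the two hydrogens on C8.

As drawn, from left to right, this step is an alpha',beta elimination of a free sulfonium ylide over five centres, the ylide carbon taking the beta hydrogen, giving an alkene and a sulfide.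

Now take the right-hand side molecule by molecule. One product is dimethyl sulfide, which contains S5, C3 and H8. C3 is a methyl carbon there, and S5 and C3 carry no formal charge. The other product is a styrene with a para trifluoromethyl group, which contains C6 and C8, with C6 as the methylene end of the alkene.

Between the two sides, one new bond appears: H8-C3 forms. Two bonds are lost: H8-C8 breaks, and C6-S5 breaks. C8-C6 rises to a double bond.

The geometries, the harmonic frequencies and the energies all come from one level, B3LYP-D3(BJ)/def2-SVP in the gas phase; in this class one molecule becomes two; for both reaction energies the reactant side's energy is taken off the product side's: a difference between the separate, relaxed molecules of the two sides; 298.15 K, every species an ideal gas at 1 atm. A correction of -13.0 kcal/mol leads from this step's reaction energy of -32.5 kcal/mol in electronic energy to -45.5 kcal/mol in free energy. -12.1 kcal/mol is the entropy term by itself: splitting one molecule into two trades vibration for translation and rotation; zero-point energy and thermal enthalpy make up the other -0.9 kcal/mol of the correction. For the 8,144 computed steps of whatever class in which one molecule becomes two, the largest with 24 non-hydrogen atoms, -15.1 kcal/mol is the median correction, and from -17.1 kcal/mol to -13.3 kcal/mol lie four in five; where no class is known, take 15.1 kcal/mol off the electronic reaction energy and keep a margin of 2.0 kcal/mol. That margin comes from the steps counted, most of which lose a small molecule, and does not hold for every class: many steps that split a molecule take off about 18 kcal/mol. Narrowed to this class (50 counted steps) the median correction is -12.9 kcal/mol and four in five fall between -13.6 kcal/mol and -11.8 kcal/mol; this step lies inside that range. For a further step of the class: take 12.9 kcal/mol off its electronic reaction energy to obtain the one in free energy; margin 1.1 kcal/mol, that range's farthest reach from its median; it is the correction's spread that the margin measures: how accurate the reaction energy is at this level is another matter. Worked on this step, the rule by the count of molecules gives -47.6 kcal/mol; computed: -45.5 kcal/mol; 2.1 kcal/mol apart, outside the count's margin of 2.0 kcal/mol. By the class's median, -32.5 kcal/mol less 12.9 kcal/mol, the estimate for this step is -45.4 kcal/mol: a gap of 0.1 kcal/mol to the computed -45.5 kcal/mol, inside the class's margin of 1.1 kcal/mol; on this step the class's rule is the closer of the two.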